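`C[C:3]#[N+:1][N-:7]c1ccccc1.c1csc([C:8]#[CH:2])c1>>C[c:3]1[n:1][n:7](-c2ccccc2)[c:8](-c2cccs2)[cH:2]1`

`C[C:3]#[N+:1][N-:7]c1ccccc1.COC[C:8]#[CH:2]>>COC[c:8]1[n:7](-c2ccccc2)[n:1][c:3](C)[cH:2]1`

One class holds both reactions shown: taken from left to right as drawn, either one is a 1,3-dipolar cycloaddition of a nitrile imine to an alkyne.

The one change between the two drawings is the group on C8: the 2-thienyl member has a 2-thienyl ring there, the methoxymethyl member a methoxymethyl group. On the left-hand side of each reaction stand two separate molecules. One is the same in both members: the nitrile imine, a chain of C3, N1 and N7 with a methyl group on C3 and a phenyl ring on N7, drawn with a positive charge on N1 and a negative charge on N7. The other is a terminal alkyne, with C2 as its end carbon, carrying hydrogen, and C8 as its inner carbon. The right-hand side of each reaction is one molecule, built on a five-membered ring of three carbons and two adjacent nitrogens. It has two bonds that the left-hand side lacks: C3-C2 forms and N7-C8 forms. No link between two atoms is gone. C3-N1 and C2-C8, triple bonds on the left-hand side, are ring bonds on the right-hand side. The changed group sits on C8 on both sides, an atom whose bonds change. In the 2-thienyl member a carbon of the sulfur-containing ring is bonded directly to C8. In the methoxymethyl member a methylene carbon is bonded to C8, and the ether oxygen is bonded to that methylene carbon. On the right-hand side C8 is a ring atom between N7 and C2.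

The structures of reactants and products were optimised once, in the gas phase, and both media use them; for both members the reaction energy is taken between the separate, relaxed molecules of the two sides, right-hand side less left-hand side; which member has the lower, that is the more negative, reaction energy is said only for differences above 1.0 kcal/mol; neither the kind of energy nor the level changes: each number is an electronic reaction energy at B3LYP-D3(BJ)/def2-SVP.

In the gas phase, -104.9 kcal/mol is computed as the reaction energy of the 2-thienyl member, -109.7 kcal/mol as that of the methoxymethyl member; the methoxymethyl member's reaction energy is the lower of the two, by 4.8 kcal/mol.

For the reaction energy in a conductor-like polarizable continuum model of acetonitrile the calculation returns -101.5 kcal/mol for the 2-thienyl member and -105.6 kcal/mol for the methoxymethyl member: a difference of 4.1 kcal/mol, and the methoxymethyl member lies lower.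

The difference, the methoxymethyl member's reaction energy less the 2-thienyl member's, is itself a reaction energy: that of a formal exchange, the methoxymethyl member's reaction run forwards and the 2-thienyl member's run backwards.

Putting the conductor-like model of acetonitrile in place of the gas phase shifts the 2-thienyl member's reaction energy by +3.4 kcal/mol and the methoxymethyl member's by +4.1 kcal/mol; with its sign, the difference is -4.8 kcal/mol before and -4.1 kcal/mol after the change, 0.7 kcal/mol apart.

From 136 reactions of this class 114 pairs were formed and counted: signs aside, the median is 1.3 kcal/mol for a reaction energy's shift and 0.6 kcal/mol for a difference's change, and 1.2 kcal/mol bounds the change in eight pairs out of ten; of 87 pairs with a lower member in the gas phase, that member is still the lower in the conductor-like model of acetonitrile in 80, the other one in none, and the call is too close in 7; this pair is part of that count.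

For one more pair from the class, take the difference in the conductor-like model of acetonitrile to be its value in the gas phase: within 1.2 kcal/mol of that value eight times out of ten; the ranking is kept in 80 of 87 ranked pairs; one reaction energy alone shifts by 1.3 kcal/mol in the median, at least double the 0.6 kcal/mol of a difference; whether the continuum model is right in itself, these counts do not say.

In this pair the difference changes by 0.7 kcal/mol, within the rule's 1.2 kcal/mol; and the methoxymethyl member keeps the lower reaction energy from the gas phase to the conductor-like model of acetonitrile.

How often such an estimate holds was counted on some computed cases of the class; for further cases it may hold less often.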